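Notes to self, drawing first. The step as drawn is `Cl[Si:1]Cl.Fc1cccc([SiH3:4])c1>>Fc1cccc([SiH2:4][SiH:1](Cl)Cl)c1`. Si1 carries two chlorine atoms and nothing else. Si4 carries a benzene ring and three hydrogens, H4 among them, and the ring has a fluorine meta to the silicon. Comparing the two sides: Si1-Si4 forms, Si1-H4 forms and Si4-H4 breaks. Si1 goes from two neighbours to four, namely the two chlorines, H4 and Si4. Si4 keeps four neighbours, with Si1 in place of H4. The ring and its fluorine stay outside the list of changing bonds.

The step drawn here, read from left to right, is an insertion of a silylene into the Si-H bond of a hydrosilane.

Open questions for this one saddle point. Which number do I call the barrier? Counted from where, in which kind of energy, at which level? With the geometries held fixed, how far does the value move when only the level of the energy changes? And how far does it move in a continuum medium?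

Convention, so that later me can read this: unless something else is named, barriers are counted from the complex of the two partners and given in electronic energy, in the gas phase, at ωB97M-V/def2-TZVP//B3LYP-D3(BJ)/def2-SVP. On that footing the calculation arrives at a barrier that comes to 23.4 kcal/mol in electronic energy above the complex of the two partners at ωB97M-V/def2-TZVP//B3LYP-D3(BJ)/def2-SVP in the gas phase.

Now the same structures at the other levels, side by side. The barrier in electronic energy above the complex of the two partners in the gas phase, always with the saddle point and the minima on both sides as optimised at B3LYP-D3(BJ)/def2-SVP, comes to 27.5 kcal/mol at B3LYP-D3(BJ)/def2-SVP, 25.8 kcal/mol at M06-2X/6-311+G(d,p), 23.3 kcal/mol at M06-2X/def2-TZVP, 21.4 kcal/mol at PBE0-D3(BJ)/def2-SVP and 23.4 kcal/mol at ωB97M-V/def2-TZVP.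

Next, each shift against the level of the geometry itself, one at a time. With B3LYP-D3(BJ)/def2-SVP as the reference, M06-2X/6-311+G(d,p)//B3LYP-D3(BJ)/def2-SVP gives a barrier, counted from the complex of the two partners, that is 1.7 kcal/mol lower, in electronic energy in the gas phase. Same reference for the next pairing. With B3LYP-D3(BJ)/def2-SVP as the reference, M06-2X/def2-TZVP//B3LYP-D3(BJ)/def2-SVP gives a barrier, counted from the complex of the two partners, that is 4.2 kcal/mol lower, in electronic energy in the gas phase. One more pairing to note. With B3LYP-D3(BJ)/def2-SVP as the reference, PBE0-D3(BJ)/def2-SVP//B3LYP-D3(BJ)/def2-SVP gives a barrier, counted from the complex of the two partners, that is 6.1 kcal/mol lower, in electronic energy in the gas phase.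

Continuum media come last, two solvents with two models each. Acetonitrile goes down first. At B3LYP-D3(BJ)/def2-SVP, in electronic energy, a conductor-like polarizable continuum model of acetonitrile in place of the gas phase moves the barrier, counted from the complex of the two partners, by 0.2 kcal/mol: the two values count as about the same. The second model gets the same comparison. At B3LYP-D3(BJ)/def2-SVP, in electronic energy, the SMD (solvation model based on density) continuum model of acetonitrile in place of the gas phase moves the barrier, counted from the complex of the two partners, by 0.4 kcal/mol: the two values count as about the same. Toluene is next. At B3LYP-D3(BJ)/def2-SVP, in electronic energy, a conductor-like polarizable continuum model of toluene in place of the gas phase moves the barrier, counted from the complex of the two partners, by 0.1 kcal/mol: the two values count as about the same. Its second model closes the solvent question. At B3LYP-D3(BJ)/def2-SVP, in electronic energy, the SMD (solvation model based on density) continuum model of toluene in place of the gas phase moves the barrier, counted from the complex of the two partners, by 0.4 kcal/mol: the two values count as about the same.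

Where does the step lead, once the former H4 sits on Si1 and the two silicons are joined?

The step has a reaction energy of -23.2 kcal/mol in electronic energy between the minima at the two ends of the path at B3LYP-D3(BJ)/def2-SVP in the gas phase.

The calculation also gives a reaction energy of -25.6 kcal/mol in electronic energy between the minima at the two ends of the path at ωB97M-V/def2-TZVP//B3LYP-D3(BJ)/def2-SVP in the gas phase.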